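The forecaster could see the structures, the bonds that change, the level and the medium; it could see no number of the calculation. The step in question is `O=[C:1]1[C@H:4]2[C@H](c3c(F)c(F)c(F)c(F)c3F)C[C@H:8]([CH:7]=[CH:6]2)[O:2]1>>O=[C:1]=[O:2].Fc1c(F)c(F)c([C@@H]2C[CH:8]=[CH:7][CH:6]=[CH:4]2)c(F)c1F`. As drawn, from left to right, this step is a retro-Diels-Alder loss of carbon dioxide from the bicyclic adduct of a 2-pyrone and an alkene.

What can be read from the drawing alone? The reactant is a bridged bicyclic ester with C4 and C8 as bridgeheads, tied together by three two-atom bridges. One bridge is C1 and O2, with C1 carrying the carbonyl oxygen. The second is the alkene C6 and C7. The third is a methylene next to C8 and a carbon next to C4, and this last carbon bears the pentafluorophenyl group. C4-C1 and C8-O2 break, so the ester bridge leaves as carbon dioxide. O2-C1 rises to a double bond. C6-C7 drops to a single bond, while C4-C6 and C7-C8 rise to double bonds, which leaves a six-membered carbon ring holding a diene.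

What the drawing leaves open is the cost of the step, the stretch of each bond at the transition state and where on the path that state lies. The forecaster reasoned that two sigma bonds had to be broken in a compact bicyclic frame before much of the gain was felt. It reasoned that this cost should fix the barrier. The forecaster argued that stretching C8-O2 would be assisted by delocalisation developing onto C1. It expected C8-O2 to be the shorter of the two bonds at the transition state and C4-C1 the longer. It pictured both bonds as partly gone and the diene as only partly formed, so it expected a central transition state.

Four things now have to be known: two lengths, a position and a barrier. Is there a saddle point between these two ends at all? The calculation locates one with a single imaginary frequency of 514i cm-1. The path runs in one stage.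

Start with the carbon-carbon bond, since a stretch means something only against its starting value. The optimised structures have C4-C1 at 1.53 Å at the reactant end of the path and C4-C1 at 1.78 Å at the transition state. The forecast of 2.25 Å for C4-C1 came out 0.47 Å too long. For the carbon-oxygen bond, the same two points of the path give C8-O2 at 1.45 Å at the reactant end of the path and C8-O2 at 2.20 Å at the transition state. The forecast of 2.05 Å for C8-O2 came out 0.15 Å too short, which counts as a hit. But the expectation that C8-O2 would be shorter than C4-C1 at the transition state does not hold.

A length alone leaves open how much of a bond remains, and that has to be asked separately. Bond orders are Wiberg bond orders in the IAO basis and charges are IAO charges, at B3LYP-D3(BJ)/def2-SVP. The bond order of C4-C1 at the transition state, 0.60, is larger than that of C8-O2, 0.26. Set against the two ends of the path, C4-C1 stands at 36% of its change in bond order at the transition state, and C8-O2 stands at 71% of its change in bond order. On average the two breaking bonds stand at 53% of their change in bond order. The blind forecast that the transition state would be central holds: the saddle point is central.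

Position still says nothing about the sequence of the two events. On that question, along the path C4-C1 lags behind C8-O2, with a synchronicity of 0.67 at the transition state. And what does the motion across the saddle point look like? Of the stretching of the two breaking bonds in the imaginary mode, C4-C1 makes up 61%, and of the stretching of the two breaking bonds in the imaginary mode, C8-O2 makes up 39%.

The ring and the departing bridge have to be examined too. Inside the ring, the saddle point carries a C4-C6 bond order of 1.26 at the transition state, a C7-C8 bond order of 1.43 and a C6-C7 bond order of 1.45. The bridge itself has an O2-C1 bond order of 1.50. What happens to the charge on its oxygen? The calculation sets -0.34 e on O2 at the reactant end of the path beside -0.45 e on O2 at the transition state.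

Only the energies remain, and two of them have to be known: the distance between the two ends and the height of the pass. What follows is free energy (low modes after Grimme, 1 M) at PBE0-D3(BJ)/def2-TZVP on geometries from B3LYP-D3(BJ)/def2-SVP in the gas phase wherever nothing else is named, with each barrier counted from the minimum at the reactant end of the path. The step as a whole carries a reaction energy in free energy (low modes after Grimme, 1 M) between the minima at the two ends of the path at PBE0-D3(BJ)/def2-TZVP//B3LYP-D3(BJ)/def2-SVP in the gas phase that comes to -10.2 kcal/mol. How much does the height of the pass depend on the method? With the saddle point and the minima on both sides kept as optimised at B3LYP-D3(BJ)/def2-SVP, the barrier in free energy (low modes after Grimme, 1 M) above the minimum at the reactant end of the path in the gas phase comes to 28.2 kcal/mol at B3LYP-D3(BJ)/def2-SVP, 27.7 kcal/mol at B3LYP/6-31G(d), 27.5 kcal/mol at B3LYP-D3(BJ)/6-31G(d), 33.5 kcal/mol at PBE0-D3(BJ)/def2-SVP and 31.5 kcal/mol at PBE0-D3(BJ)/def2-TZVP. The blind forecast of 30.0 kcal/mol for the barrier in free energy (low modes after Grimme, 1 M) above the minimum at the reactant end of the path at PBE0-D3(BJ)/def2-TZVP//B3LYP-D3(BJ)/def2-SVP in the gas phase came out 1.5 kcal/mol too low, which counts as a hit.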